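`C1CC1[NH2+:1][BH3-:7].C/[CH:9]=[N:8]/C>>C1CC1[NH:1][BH2:7].C[CH2:9][NH:8]C`

`c1ccc([NH2+:1][BH3-:7])cc1.C/[CH:9]=[N:8]/C>>c1ccc([NH:1][BH2:7])cc1.C[CH2:9][NH:8]C`

The pair shown is made of two reactions of a single class: from left to right as drawn, a transfer of two hydrogens from an amine borane to an imine each time.

The single change is the group on N1: the cyclopropyl member has a cyclopropyl group there, and the phenyl member has a phenyl group. Each group is bonded to N1 on both sides of its reaction. N1 is one of the atoms whose bonds change, and the group sits directly on it, with B7 next to that atom. C9 and N8 stand in another molecule on both sides.

On the left-hand side of each member stand two molecules. One is the amine borane, in which N1 has a formal plus charge and holds H1, while B7 has a formal minus charge and holds H7 beside two other hydrogens. The other is the imine, with a methyl group on C9, a methyl group on N8 and a double bond between those two atoms.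

On the right-hand side stand a boron compound, with N1 bonded to B7, and a secondary amine with an ethyl group and a methyl group on N8. Two bonds are new there, H1-N8 and H7-C9. Two are gone, H1-N1 and B7-H7. C9-N8 drops to a single bond. The formal charges on N1 and B7 are gone as well.

The same structures, optimised at B3LYP-D3(BJ)/def2-SVP, are used for both kinds of energy, and the harmonic frequencies come from that level; a difference of 1.0 kcal/mol or less is too close to call; above that, the lower reaction energy is the more negative or less positive one; the level B3LYP-D3(BJ)/def2-SVP and the gas phase are common to the four reaction energies; for both members the reaction energy is taken between the separate, relaxed molecules of the two sides, right-hand side less left-hand side; in the free energies the temperature is 298.15 K and each molecule is an ideal gas at 1 atm.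

The cyclopropyl member's reaction energy in electronic energy amounts to -25.9 kcal/mol, the phenyl member's to -30.6 kcal/mol, so that the phenyl member lies 4.7 kcal/mol lower.

In free energy the reaction energy of the cyclopropyl member is -23.9 kcal/mol and that of the phenyl member -27.6 kcal/mol; the difference comes to 3.7 kcal/mol, and the lower value belongs to the phenyl member.

The difference, the phenyl member's reaction energy less the cyclopropyl member's, is itself a reaction energy: that of a formal exchange, the phenyl member's reaction run forwards and the cyclopropyl member's run backwards.

On going from electronic energy to free energy the reaction energy of the cyclopropyl member shifts by +2.0 kcal/mol, the one of the phenyl member by +3.0 kcal/mol; the difference reads -4.7 kcal/mol in electronic energy and -3.7 kcal/mol in free energy and so changes by 1.0 kcal/mol.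

For 151 pairs from 125 reactions of the class, signs aside, the median is 2.0 kcal/mol for a reaction energy's shift and 0.4 kcal/mol for a difference's change, and 0.8 kcal/mol bounds the change in eight pairs out of ten; ranking is possible in electronic energy for 95 pairs: in free energy the ranking comes out the same in 83, opposite in none, too close to call in 12; this pair was itself counted.

Given a further pair from this class, take the difference in free energy to be its value in electronic energy: within 0.8 kcal/mol of that value eight times out of ten; in 83 of the 95 ranked pairs the lower member stays the same; single reaction energies are shifted at least twice as much, 2.0 kcal/mol against 0.4 kcal/mol in the median; the counts compare one setting with the other and give no verdict on the harmonic treatment.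

In this pair the difference changes by 1.0 kcal/mol, outside the rule's 0.8 kcal/mol; the ranking is the same both times: the phenyl member lies lower in electronic energy and in free energy.

How often such an estimate holds was counted on some computed cases of the class; for further cases it may hold less often.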